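In `O=[c:8]1[o:6][c:4](-c2ccc(-c3cccc(Cl)c3)s2)[n:9][s:1]1>>O=[C:8]=[O:6].Clc1cccc(-c2ccc([C:4]#[N+:9][S-:1])s2)c1`, two bonds have to break, C4-O6 and S1-C8, and no bond between atoms unbonded on the left has to be made. As drawn, from left to right, this step is a loss of carbon dioxide from a 1,3,4-oxathiazol-2-one to a nitrile sulfide. The reactant, `O=[c:8]1[o:6][c:4](-c2ccc(-c3cccc(Cl)c3)s2)[n:9][s:1]1`, is a neutral five-membered heterocycle with no formal charges. Around its ring, S1 is bonded to N9 and C8, C8 to O6, O6 to C4, and C4 to N9, with C4-N9 drawn as a double bond. C8 carries a carbonyl oxygen outside the ring, and this oxygen bears no label. C4 carries a thiophene ring, attached through a carbon adjacent to the thiophene sulfur. The other carbon adjacent to that sulfur bears a phenyl ring, with chlorine meta to the link. Neither C4 nor C8 carries hydrogen. The product side holds two separate molecules. One is carbon dioxide, `O=[C:8]=[O:6]`, built from C8, O6 and the unlabelled oxygen, and here C8-O6 rises to a double bond. The other is the nitrile sulfide, `[S-:1][N+:9]#[C:4]c1ccc(-c2cccc(Cl)c2)s1`, an open chain at its reacting end. In it, C4-N9 is drawn as a triple bond, and S1 is the terminal atom, bonded to N9 alone. N9 bears a formal positive charge and S1 a formal negative charge. The energies are electronic, in the gas phase; by reaction energy is meant the difference between the separate, relaxed molecules of the two sides; one set of geometries, optimised at B3LYP-D3(BJ)/def2-SVP, serves both levels. The reaction energy of this step is 17.2 kcal/mol at M06-2X/def2-TZVP, 22.2 kcal/mol at ωB97M-V/def2-TZVP; that is a shift of +5.0 kcal/mol. In this class, with 261 steps counted, the shift has a median of +4.7 kcal/mol, eight of ten from +4.4 kcal/mol to +5.0 kcal/mol; this step, one of those counted, lies at the upper end of that span. As to a further step of the class, add 4.7 kcal/mol to its reaction energy at M06-2X/def2-TZVP to estimate the one at ωB97M-V/def2-TZVP, give or take 0.3 kcal/mol, as far as that span reaches from the median; it is the shift's spread that the margin measures: how near either level comes to the true value is another matter. Applied to this step, the rule turns 17.2 kcal/mol into 21.9 kcal/mol (plus 4.7 kcal/mol); the calculation at ωB97M-V/def2-TZVP has 22.2 kcal/mol; the two values lie 0.3 kcal/mol apart, inside the margin.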